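The structures as drawn, `CS[C:7]([O:4][CH2:8][C:3](c1ccccc1)=[CH2:6])=[S:1]>>CS[C:7](=[O:4])[S:1][CH2:6][C:3](c1ccccc1)=[CH2:8]`, put a phenyl ring on C3 and a methylsulfanyl group on C7. The step drawn here, read from left to right, is a concerted [3,3] rearrangement of an O-allylic thiono compound to the S-allylic thiolo compound.

What does the reactant hold at its reacting atoms? In `[CH2:6]=[C:3]([CH2:8][O:4][C:7](=[S:1])SC)c1ccccc1`, C7 carries S1 by a double bond and O4 by a single bond, beside the methylsulfanyl group. O4 is bonded to the methylene carbon C8, which is joined to C3. C3 bears a double bond to the terminal methylene carbon C6.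

Which bonds change? S1-C6 forms and O4-C8 breaks. C7-O4 rises to a double bond, and S1-C7 drops to a single bond. C8-C3 rises to a double bond, and C3-C6 drops to a single bond. At the saddle point, the reacting atoms form a ring of six atoms, in the chair shape.

What is new in the product? In `[CH2:8]=[C:3]([CH2:6][S:1][C:7](=[O:4])SC)c1ccccc1`, C6 is a methylene carbon bearing S1, C7 bears O4 as a carbonyl oxygen, and C8 is the terminal methylene carbon.

Barriers from the reactant at its lowest located minimum, in electronic energy, in the gas phase, on geometries optimised at B3LYP-D3(BJ)/def2-SVP. -1.3 kcal/mol: by so much this step's barrier moves from B3LYP/def2-SVP, 26.3 kcal/mol, to B3LYP-D3(BJ)/def2-SVP, 25.0 kcal/mol. In its class, 201 steps computed alike, the same change comes to -2.2 kcal/mol in the median and to between -3.5 kcal/mol and -1.0 kcal/mol in eight of ten: this step lies inside that span. The barrier at B3LYP-D3(BJ)/def2-SVP of a next step computed alike is estimated by its barrier at B3LYP/def2-SVP with the class's median added, give or take 1.3 kcal/mol: it held in eight of ten or more of these steps. This step's own barriers, 26.3 kcal/mol at B3LYP/def2-SVP and 25.0 kcal/mol at B3LYP-D3(BJ)/def2-SVP, differ by 1.3 kcal/mol; once the median is added the distance is 0.9 kcal/mol (the sum: 24.1 kcal/mol): within the allowance. The 201 steps counted include this step.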